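I start with the drawing. The first member is `COC[C@@H:3](C)[CH2:8][O:1][CH:7]=[O:6]>>COC[C:3](C)=[CH2:8].[O:1]=[CH:7][OH:6]`. The second member is `C[C@H:3](F)[CH2:8][O:1][CH:7]=[O:6]`, with the same reacting atoms and the same labels. In both, C8 carries O1 of the ester, and C3 carries H3 and a methyl group. One group differs: the methoxymethyl group on C3 in the first member, a fluorine on C3 in the second. That change sits on a reacting atom, the carbon that gives up H3.

I list what must happen. H3-O6 forms. H3-C3 breaks. C8-O1 breaks. C3-C8 and O1-C7 rise to double bonds, and C7-O6 drops to a single bond. The reacting atoms C3, H3, O6, C7, O1 and C8 form a ring of six atoms at the transition state. The products are `O=CO` and an alkene, `C=C(C)COC` in the first member and `C=C(C)F` in the second.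

The forecaster reasoned that fluorine on C3 would pull electron density away from that carbon. It thought that this pull would make H3 easier to deliver to O6. The forecaster expected the methoxymethyl group to act like an ordinary alkyl group. The forecaster concluded that the fluoro member would have the lower barrier. It guessed a definite size for the gap as well.

Energies are given in electronic energy at ωB97M-V/def2-TZVP//B3LYP-D3(BJ)/def2-SVP in the gas phase, unless something else is named, and a barrier is counted from the reactant at its lowest located minimum. The blind forecast that the fluoro member would have the lower barrier does not hold: the barrier in electronic energy above the reactant at its lowest located minimum at ωB97M-V/def2-TZVP//B3LYP-D3(BJ)/def2-SVP in the gas phase for the fluoro member, 58.8 kcal/mol, is higher than that for the methoxymethyl member, 53.9 kcal/mol. On the size of the gap, the blind forecast of 2.0 kcal/mol for the gap by which the fluoro member would lie below the other, both barriers taken in electronic energy above the reactant at its lowest located minimum at ωB97M-V/def2-TZVP//B3LYP-D3(BJ)/def2-SVP in the gas phase, came out 6.9 kcal/mol too large. Member against member, the barrier in electronic energy above the reactant at its lowest located minimum at ωB97M-V/def2-TZVP//B3LYP-D3(BJ)/def2-SVP in the gas phase of the fluoro member lies 4.9 kcal/mol above that of the methoxymethyl member.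

Now I go to the two transition states. Bond orders are Wiberg bond orders in the IAO basis and charges are IAO charges, at B3LYP-D3(BJ)/def2-SVP. The group stands on C3. The bond to ask about is H3-C3, then H3-O6 and C8-O1. The two members are about the same in the share of its change in bond order that H3-O6 has made, the share of its change in bond order that H3-C3 has made, the share of its change in bond order that C8-O1 has made, the charge on H3, the charge on O1 and the charge on O6, all at the transition state.

I commit to the two carbons next. On C3, the charge on C3 at the transition state of the fluoro member, 0.12 e, is more positive than that at the transition state of the methoxymethyl member, -0.18 e. On its neighbour C8, the charge on C8 at the transition state of the fluoro member, -0.08 e, is more negative than that at the transition state of the methoxymethyl member, -0.05 e.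

Where along the path do the two saddle points stand? The transition state is central in both members.

Where does the step end? The reaction energy in electronic energy between the separate, relaxed molecules of the two sides at ωB97M-V/def2-TZVP//B3LYP-D3(BJ)/def2-SVP in the gas phase for the methoxymethyl member, 16.3 kcal/mol, is higher than that for the fluoro member, 14.3 kcal/mol.

One pair of barriers remains for me to look at. The barrier in electronic energy above the reactant at its lowest located minimum at B3LYP-D3(BJ)/def2-SVP in the gas phase for the fluoro member, 53.8 kcal/mol, is higher than that for the methoxymethyl member, 50.4 kcal/mol.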